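Take the two ring carbons that matter in the reactant `C1CC([C@H:7]2[CH2:8][O:4][O:9][O:2]2)C1`: C7 carries a cyclobutyl group and one hydrogen, while C8 is a methylene end with two hydrogens. Here is the whole step as drawn: `C1CC([C@@H:7]2[O:2][O:9][O:4][CH2:8]2)C1>>[O:4]=[CH2:8].C1CC(/[CH:7]=[O+:2]\[O-:9])C1`. As drawn, from left to right, this step is a cycloreversion of a primary ozonide to a carbonyl oxide and a carbonyl compound. What are you looking at on the left? The reactant has a five-membered ring made of two carbons and three oxygens, with the oxygens in an unbroken chain. C7 is bonded to O2, C8 is bonded to O4, and O9 is the central oxygen. What stands on the right? One product is formaldehyde, `[CH2:8]=[O:4]`, built from O4 and C8. The other is the carbonyl oxide `[O-:9]/[O+:2]=[CH:7]\C1CCC1`, in which O2 bears a positive formal charge and O9 a negative one. Which bonds are gone? C7-C8 breaks, and O9-O4 breaks. And what is new? C7-O2 rises to a double bond, and O4-C8 rises to a double bond.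

Both levels are run on one set of geometries, from B3LYP-D3(BJ)/def2-SVP; all energies are electronic energies in the gas phase; by reaction energy is meant the difference between the separate, relaxed molecules of the two sides. The reaction energy of this step is 3.6 kcal/mol at B3LYP-D3(BJ)/def2-SVP, 6.4 kcal/mol at ωB97M-V/def2-TZVP: a shift of +2.8 kcal/mol. In this class, with 31 steps counted, the shift has a median of +3.5 kcal/mol, eight of ten from +2.5 kcal/mol to +4.1 kcal/mol; this step, one of those counted, lies inside that span. For a further step in this class, the class's rule gives its reaction energy at ωB97M-V/def2-TZVP as the one at B3LYP-D3(BJ)/def2-SVP plus 3.5 kcal/mol, usually to within 1.0 kcal/mol (how far the span above reaches from its median); such a margin covers the move from one level to the other and says nothing of the error left at the second. Applied to this step, the rule turns 3.6 kcal/mol into 7.1 kcal/mol (plus 3.5 kcal/mol), against 6.4 kcal/mol at ωB97M-V/def2-TZVP, a gap of 0.7 kcal/mol, inside the margin.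

How often such an estimate holds was counted on some computed cases of the class; for further cases it may hold less often.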